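`C[N+:3](C)([CH2:5][CH3:1])[CH-:9][c:4]1cccc(C#N)c1`

Three bonds have to be made or broken here, H1-C9, H1-C1 and C5-N3, so find their atoms in this reaction: `C[N+:3](C)([CH2:5][CH3:1])[CH-:9][c:4]1cccc(C#N)c1>>[CH2:1]=[CH2:5].C[N:3](C)[CH2:9][c:4]1cccc(C#N)c1`. The step drawn here, read from left to right, is an alpha',beta elimination of a free ammonium ylide over five centres, the ylide carbon taking the beta hydrogen, giving an alkene and a tertiary amine. What do you have on the left? One molecule, `[CH3:1][CH2:5][N+:3](C)(C)[CH-:9][c:4]1cccc(C#N)c1`, an ammonium ylide. Look at N3 and you see a formal positive charge and four substituents: two methyl groups, the ethyl group through C5, and C9. What sits on C9? It carries the formal negative charge, one hydrogen of its own, N3 and the ring carbon C4. That ring is a benzene ring with a cyano group meta to C4. Now walk along the ethyl group: C5 is the methylene carbon on N3, and C1 is its methyl end, which holds H1 among three hydrogens. Which bonds change? The H1-C1 bond breaks and the H1-C9 bond forms. The C5-N3 bond breaks too, and C1-C5 rises to a double bond. What do you get on the right? Two molecules: `[CH2:1]=[CH2:5]` is ethene, and `C[N:3](C)[CH2:9][c:4]1cccc(C#N)c1` is a neutral tertiary amine, in which N3 bears no charge and C9 bears two hydrogens, the former H1 being the new one. Both barriers start from the reactant at its lowest located minimum; B3LYP-D3(BJ)/def2-SVP is the level of geometries, harmonic frequencies and energies alike; the gas is ideal, 1 atm, 298.15 K; in this class one molecule passes through the saddle point. A Gibbs free energy of activation adds to the electronic barrier the changes in zero-point energy, thermal enthalpy and, times minus the temperature, entropy. This step has an electronic barrier of 11.5 kcal/mol; in free energy it stands at 8.4 kcal/mol: a correction of -3.1 kcal/mol. Among 35 steps of this class the correction runs from -4.2 kcal/mol to -1.5 kcal/mol in four cases of five, with -2.9 kcal/mol as its median; the step told here lies inside that range. A margin of 1.4 kcal/mol around the electronic barrier less 2.9 kcal/mol took in at least four in five of these steps: keep it for a further step. 11.5 kcal/mol less 2.9 kcal/mol leaves 8.6 kcal/mol; computed: 8.4 kcal/mol; the gap, 0.2 kcal/mol, lies inside the margin. On the same geometries the more reliable ωB97M-V/def2-TZVP gives this step an electronic barrier of 21.0 kcal/mol.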